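`COC(=O)[C:3]1=[CH:7][C@@H:9]2[C@@](C)(Cl)C[C@H:2]1[O:6][C:1]2=O`

A: The ester group sits on C3, and C3 is double-bonded to C7. C9 stands next to C7 and carries the carbonyl carbon C1. A further neighbour of C9 holds a methyl group and a chlorine atom. C2 stands next to C3 and carries the ring oxygen O6, and O6 is bonded to C1, so C1 and O6 form a bridge between C9 and C2.

B: And the reaction as drawn?

A: Here it is: `COC(=O)[C:3]1=[CH:7][C@@H:9]2[C@@](C)(Cl)C[C@H:2]1[O:6][C:1]2=O>>COC(=O)[C:3]1=[CH:2]C[C@](C)(Cl)[CH:9]=[CH:7]1.O=[C:1]=[O:6]`. As drawn, from left to right, this step is a retro-Diels-Alder loss of carbon dioxide from the bicyclic adduct of a 2-pyrone and an alkene. Two bonds break, C9-C1 and C2-O6. C7-C3 drops to a single bond, while C3-C2, C9-C7 and O6-C1 each rise to a double bond.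

B: What would one expect from those structures alone?

A: The forecaster expected a single transition state, no intermediate and a path in one stage. The forecaster reasoned that both bonds would have to break substantially before the new pi bonds were complete. It inferred a figure for the barrier from that.

B: And the sequence of the two breaking bonds?

A: The forecaster thought that the ester group on C3 would disfavour positive character at C2. It reasoned that C9-C1 should stretch more easily as the departing fragment took on carboxylate-like character. It concluded that C9-C1 would run ahead and that C2-O6 would lag.

B: And the place of the transition state on the path?

A: It reasoned that much bond breaking would have to come before the gains from carbon dioxide and the new diene. That should make the transition state central.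

B: Good, now the path. What do the energies refer to?

A: Barriers are counted from the minimum at the reactant end of the path; unless something else is named they are given in electronic energy, in the gas phase, at B3LYP-D3(BJ)/def2-SVP. The bond orders are of Wiberg's kind, in the IAO basis and the charges are IAO charges.

B: Where do C2-O6 and C9-C1 stand partway up the climb?

A: At 25% of the stretch of the path in which the bonds change the electronic energy at B3LYP-D3(BJ)/def2-SVP in the gas phase is 22.2 kcal/mol above the minimum at the reactant end of the path, with C9-C1 at 1.62 Å (bond order 0.83), C2-O6 at 1.87 Å (0.64).

B: How high is the top?

A: The calculation gives a barrier of 37.9 kcal/mol in electronic energy above the minimum at the reactant end of the path at ωB97M-V/def2-TZVP//B3LYP-D3(BJ)/def2-SVP in the gas phase. Beside it stands a barrier of 31.5 kcal/mol in electronic energy above the minimum at the reactant end of the path at B3LYP-D3(BJ)/def2-SVP in the gas phase. The blind forecast of 32.0 kcal/mol for the barrier in electronic energy above the minimum at the reactant end of the path at B3LYP-D3(BJ)/def2-SVP in the gas phase was 0.5 kcal/mol too high, which counts as a hit.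

B: Where does the transition state lie?

A: The transition state comes at 51% of the stretch of the path in which the bonds change. The blind forecast that the transition state would be central holds: judged by how far the bond changes have come at the transition state, 54% on average (under 40% early, over 60% late), the transition state is central; the per cent of the stretch says where it lies on the way, which is another measure.

B: Do C2-O6 and C9-C1 change one after the other, and in which sequence?

A: The blind forecast that C9-C1 would change before C2-O6 along the path is one that the numbers lean against: they put C2-O6 ahead, though not by enough on every measure for a firm call.

B: And the stages of the path?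

A: The forecast that the path would run in one stage holds: along the path the bonds change in one stage.

B: What do C9-C1 and C2-O6 look like on the descent?

A: At 97% of the stretch of the path in which the bonds change the electronic energy at B3LYP-D3(BJ)/def2-SVP in the gas phase is 10.8 kcal/mol above the minimum at the reactant end of the path, with C9-C1 at 2.37 Å (bond order 0.08), C2-O6 at 2.42 Å (0.03). At 97% of that stretch the path is not yet at its end: the energy there lies 21.3 kcal/mol above the minimum at the product end of the path. The calculation finds a -10.5 kcal/mol reaction energy in electronic energy between the minima at the two ends of the path at B3LYP-D3(BJ)/def2-SVP in the gas phase.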